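In the azide `[N-:1]=[N+:2]=[N:4]c1c(F)c(F)c(F)c(F)c1F` the pentafluorophenyl ring is bonded to N4, and N4 is joined through N2 to the terminal nitrogen N1. In the alkyne `[CH:7]#[C:8]CC(=O)OC` the terminal carbon C7 carries its hydrogen, and C8 carries a methylene group that links it to the methyl ester. With labels on the reacting atoms, the step is drawn as `Fc1c(F)c(F)c([N:4]=[N+:2]=[N-:1])c(F)c1F.COC(=O)C[C:8]#[CH:7]>>COC(=O)C[c:8]1[n:1][n:2][n:4](-c2c(F)c(F)c(F)c(F)c2F)[cH:7]1`. As drawn, from left to right, this step is a 1,3-dipolar cycloaddition of an azide to an alkyne. N4-C7 and N1-C8 are the new bonds, and the pentafluorophenyl ring stays on N4. The product `COC(=O)Cc1cn(-c2c(F)c(F)c(F)c(F)c2F)nn1` holds a five-membered ring of three nitrogen atoms and two carbon atoms.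

The forecaster reasoned that the pentafluorophenyl group would lower the orbitals of the azide and would trim the barrier. It judged that the ester would be nearly neutral electronically behind its saturated carbon. The forecaster thought that the aryl-bearing nitrogen on the terminal carbon would make this orientation the easier one. It reasoned that both linear fragments would still have to distort at the transition state. The forecaster argued that two pi bonds would be traded for two new sigma bonds. It reasoned that the high-energy azide would be lost and that an aromatic heterocycle would be created.

To put figures on the step, energies are given in electronic energy at ωB97M-V/def2-TZVP//B3LYP-D3(BJ)/def2-SVP in the gas phase and a barrier is counted from the separated molecules, unless something else is named. On that footing the calculation gives a 17.4 kcal/mol barrier above the separated molecules, in electronic energy at ωB97M-V/def2-TZVP//B3LYP-D3(BJ)/def2-SVP in the gas phase. The blind forecast of 23.0 kcal/mol for the barrier in electronic energy above the separated molecules at ωB97M-V/def2-TZVP//B3LYP-D3(BJ)/def2-SVP in the gas phase proved 5.6 kcal/mol too high.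

A second starting point is the complex that the two molecules form. Counted from there, the same saddle point shows a 22.2 kcal/mol barrier above the complex of the two partners, in electronic energy at ωB97M-V/def2-TZVP//B3LYP-D3(BJ)/def2-SVP in the gas phase. The distance between the two starting points can also be stated at the level of the geometries. Counted from the complex of the two partners the barrier in electronic energy at B3LYP-D3(BJ)/def2-SVP in the gas phase is 6.1 kcal/mol higher than counted from the separated molecules. Keep basis-set superposition in mind: with a double-zeta basis, partners that sit close use each other's basis functions, so the complex and the saddle point both come out a few kcal/mol too low relative to the separated molecules.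

The level of theory comes next, with every geometry left as it stands. With the saddle point and the minima on both sides kept as optimised at B3LYP-D3(BJ)/def2-SVP, the barrier in electronic energy above the separated molecules in the gas phase comes to 11.5 kcal/mol at B3LYP-D3(BJ)/def2-SVP, 11.7 kcal/mol at PBE0-D3(BJ)/def2-SVP, 14.7 kcal/mol at PBE0-D3(BJ)/def2-TZVP, 17.4 kcal/mol at ωB97X-D/6-311+G(d,p) and 17.4 kcal/mol at ωB97M-V/def2-TZVP. Set against the geometry's own level, from B3LYP-D3(BJ)/def2-SVP to PBE0-D3(BJ)/def2-SVP//B3LYP-D3(BJ)/def2-SVP the barrier, counted from the separated molecules, moves by 0.2 kcal/mol: the two values count as about the same; both barriers are in electronic energy in the gas phase. Next in the series, from B3LYP-D3(BJ)/def2-SVP to PBE0-D3(BJ)/def2-TZVP//B3LYP-D3(BJ)/def2-SVP the barrier, counted from the separated molecules, rises by 3.2 kcal/mol; both barriers are in electronic energy in the gas phase. Finally, from B3LYP-D3(BJ)/def2-SVP to ωB97X-D/6-311+G(d,p)//B3LYP-D3(BJ)/def2-SVP the barrier, counted from the separated molecules, rises by 5.9 kcal/mol; both barriers are in electronic energy in the gas phase.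

The medium is the last thing varied here. Going from the gas phase to a conductor-like polarizable continuum model of acetonitrile at B3LYP-D3(BJ)/def2-SVP, in electronic energy, raises the barrier, counted from the separated molecules, by 2.9 kcal/mol. Alongside that, going from the gas phase to the SMD (solvation model based on density) continuum model of acetonitrile at B3LYP-D3(BJ)/def2-SVP, in electronic energy, raises the barrier, counted from the separated molecules, by 1.8 kcal/mol. For the other medium, going from the gas phase to a conductor-like polarizable continuum model of toluene at B3LYP-D3(BJ)/def2-SVP, in electronic energy, raises the barrier, counted from the separated molecules, by 1.7 kcal/mol. Then, going from the gas phase to the SMD (solvation model based on density) continuum model of toluene at B3LYP-D3(BJ)/def2-SVP, in electronic energy, moves the barrier, counted from the separated molecules, by 0.2 kcal/mol: the two values count as about the same.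

The step ends in the ring product. It has a reaction energy that comes to -68.8 kcal/mol between the minima at the two ends of the path, in electronic energy at ωB97M-V/def2-TZVP//B3LYP-D3(BJ)/def2-SVP in the gas phase. The geometry's own level gives a reaction energy that comes to -66.6 kcal/mol between the minima at the two ends of the path, in electronic energy at B3LYP-D3(BJ)/def2-SVP in the gas phase. The calculation also has a reaction energy that comes to -73.6 kcal/mol between the separate, relaxed molecules of the two sides, in electronic energy at ωB97M-V/def2-TZVP//B3LYP-D3(BJ)/def2-SVP in the gas phase. On the energy of the step as a whole, the blind forecast of -60.0 kcal/mol for the reaction energy in electronic energy between the separate, relaxed molecules of the two sides at ωB97M-V/def2-TZVP//B3LYP-D3(BJ)/def2-SVP in the gas phase proved 13.6 kcal/mol too high.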